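Start with what the drawing shows. In `CC(=O)/[CH:7]=[N+:1](/C)[O-:3]` the carbon C7 carries an acetyl group and a hydrogen, N1 carries a methyl group and a formal positive charge, and O3 holds the formal negative charge. In `CC(=O)O[CH:8]=[CH2:6]` the carbon C8 bears an acetoxy group, while C6 is a plain methylene end. The product `CC(=O)O[C@@H:8]1[C@H:7](C(C)=O)[N:1](C)[O:3][CH2:6]1` is a ring of five atoms. To reach it, C7-C8 forms and O3-C6 forms, C7-N1 drops to a single bond and C8-C6 drops to a single bond. The reacting atoms form a ring of five atoms at the exo saddle point, where the carbonyl of the acetyl group on C7 lies s-trans to the C7-N1 double bond.

How high is that saddle point? Before any number can be trusted, the convention has to be known: barriers are counted from the separated molecules; unless something else is named they are given in electronic energy, in the gas phase, at ωB97M-V/def2-TZVP//B3LYP-D3(BJ)/def2-SVP. Under that convention the calculation finds a barrier of 13.6 kcal/mol in electronic energy above the separated molecules at ωB97M-V/def2-TZVP//B3LYP-D3(BJ)/def2-SVP in the gas phase.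

Is that the only figure the same saddle point can carry? What does vibration at absolute zero do to it? With that term included one obtains a barrier of 15.0 kcal/mol in electronic energy with zero-point energy above the separated molecules at ωB97M-V/def2-TZVP//B3LYP-D3(BJ)/def2-SVP in the gas phase. What about the enthalpy? The enthalpy of activation is the difference in heat content, thermal terms included, between the saddle point and the chosen starting point. On the geometry's own level, going from electronic energy to enthalpy at B3LYP-D3(BJ)/def2-SVP in the gas phase moves the barrier, counted from the separated molecules, by 0.6 kcal/mol, which counts as about the same. The computed value is a barrier of 14.2 kcal/mol in enthalpy above the separated molecules at ωB97M-V/def2-TZVP//B3LYP-D3(BJ)/def2-SVP in the gas phase.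

What happens on going to free energy? The harmonic treatment yields a barrier of 28.9 kcal/mol in free energy (harmonic, 1 atm) above the separated molecules at ωB97M-V/def2-TZVP//B3LYP-D3(BJ)/def2-SVP in the gas phase. How are the softest vibrations handled, and does the choice show? Treated the other way, they lead to a barrier of 29.3 kcal/mol in free energy (low modes after Grimme, 1 atm) above the separated molecules at ωB97M-V/def2-TZVP//B3LYP-D3(BJ)/def2-SVP in the gas phase. Which standard state is meant? With the other standard state the same saddle point carries a barrier of 27.4 kcal/mol in free energy (low modes after Grimme, 1 M) above the separated molecules at ωB97M-V/def2-TZVP//B3LYP-D3(BJ)/def2-SVP in the gas phase.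

One question remains: from where is the count taken? The two molecules can meet in a complex ahead of the saddle point, and that complex is a starting point of its own. Counted from there, the result is a barrier of 21.5 kcal/mol in electronic energy above the complex of the two partners at ωB97M-V/def2-TZVP//B3LYP-D3(BJ)/def2-SVP in the gas phase. The free energy from that zero is a barrier of 23.5 kcal/mol in free energy (low modes after Grimme, 1 M) above the complex of the two partners at ωB97M-V/def2-TZVP//B3LYP-D3(BJ)/def2-SVP in the gas phase. How far apart do the two zeros lie at the level of the geometry? There, counted from the complex of the two partners the barrier in electronic energy at B3LYP-D3(BJ)/def2-SVP in the gas phase is 10.9 kcal/mol higher than counted from the separated molecules. The depth of the complex is no sharp number here: in a double-zeta basis close partners borrow each other's basis functions, and that lowers both the complex and the transition state by a few kcal/mol against the separated molecules.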